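Start with the groups, from `C=C(C)[C:6](C[CH2:7][OH:8])=[O:2]>>C=C(C)[CH:6](C[CH:7]=[O:8])[OH:2]`. In the reactant C6 is a ketone carbon, doubly bonded to O2, with a methylene on one side and, on the other, an alkene carbon that carries a methyl group and a terminal methylene. The methylene beside C6 links it to C7, the end carbon of the chain, which bears two hydrogens, H7 among them, and O8. O8 carries H8, and C7 with O8 forms a primary alcohol group. The bonds that change in this step: a carbon-hydrogen bond forms, a hydrogen-oxygen bond forms, a carbon-hydrogen bond breaks, a hydrogen-oxygen bond breaks, a carbon-oxygen single bond becomes a double bond and a carbon-oxygen double bond becomes a single bond; the members of its class, steps that start from one molecule, drawn from two public data sets and recomputed here, share this pattern. Membership goes by the changing bonds and by which of them share an atom, not by what else the molecule bears; the largest member has 10 non-hydrogen atoms. C6 and C7 are not bonded to each other: one methylene stands between them, and each of the two carbons bears one of the two oxygens. Two hydrogens change atoms in this step. C7-H7 breaks and C6-H7 forms, with H7 ending on C6. O8-H8 breaks and O2-H8 forms, with H8 ending on O2. C7-O8 rises to a double bond and C6-O2 drops to a single bond. At the saddle point the reacting atoms form a ring of six atoms: C6, H7, C7, O8, H8 and O2. New in the product `C=C(C)[CH:6]([OH:2])C[CH:7]=[O:8]`: an aldehyde group at C7, which keeps one hydrogen, and a secondary alcohol at C6, which now bears the former H7 and O2-H8. B3LYP-D3(BJ)/def2-SVP for energies, geometries and harmonic frequencies alike, an ideal gas at 298.15 K and 1 atm; in this class one molecule passes through the saddle point, and barriers count from the minimum at the reactant end of the path. A Gibbs free energy of activation adds to the electronic barrier the changes in zero-point energy, thermal enthalpy and, times minus the temperature, entropy. This step's barrier: 57.0 kcal/mol in electronic energy, 53.2 kcal/mol in free energy; the correction is -3.8 kcal/mol. -3.2 kcal/mol is the median correction over 76 of the class's steps, and -4.3 kcal/mol to -2.5 kcal/mol holds four in five of them; the step told here lies inside that range. The rule to carry over: electronic barrier less 3.2 kcal/mol gives the barrier in free energy, within 1.1 kcal/mol for at least four in five counted steps. 57.0 kcal/mol less 3.2 kcal/mol leaves 53.8 kcal/mol; computed: 53.2 kcal/mol; the gap, 0.6 kcal/mol, lies inside the margin.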